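`O=c1o[cH:6][cH:1][cH:9][cH:8]1.CC(=O)/[CH:3]=[CH:4]/Cl`

Bonds C8-C4 and C6-C3 are the ones to look for in `O=c1o[cH:6][cH:1][cH:9][cH:8]1.CC(=O)/[CH:3]=[CH:4]/Cl>>CC(=O)[C@@H:3]1[C@@H:6]2OC(=O)[C@@H:8]([CH:9]=[CH:1]2)[C@H:4]1Cl`.

The step drawn here, read from left to right, is a Diels-Alder reaction of a 2-pyrone with an alkene.

What are the two molecules on the left? The pyrone is a ring of carbons and an oxygen, with a carbonyl group on the carbon beside that oxygen. C6 is the ring carbon bonded to the ring oxygen, C8 is the ring carbon bonded to the carbonyl carbon, and C1 and C9 lie between them. The alkene has the double bond C4-C3, with an acetyl group on C3 and a chlorine on C4.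

What changes between the two sides? Two bonds form, C8-C4 and C6-C3, and no bond breaks. C4-C3 drops to a single bond, as do C8-C9 and C1-C6, and C9-C1 rises to a double bond.

What stands on the right? One molecule, a bicyclic lactone with C6 and C8 as its bridgeheads. One bridge is the ring oxygen with the carbonyl carbon, one is C1 and C9, and one is C3 and C4.

What sits at the reacting atoms? Each of C3, C4, C6 and C8 carries one hydrogen. Beside it, C3 has the acetyl group, C4 the chlorine, C6 the ring oxygen and C8 the carbonyl carbon.

The geometries come from B3LYP-D3(BJ)/def2-SVP and stay the same at both levels; the comparison is of electronic energies in the gas phase; reaction energies are differences between the separate, relaxed molecules of the two sides.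

The reaction energy of this step is -23.5 kcal/mol at B3LYP-D3(BJ)/def2-SVP, -28.7 kcal/mol at ωB97M-V/def2-TZVP, a shift of -5.2 kcal/mol.

In this class, with 317 steps counted, the shift has a median of -5.2 kcal/mol, eight of ten from -6.4 kcal/mol to -4.2 kcal/mol; this step, one of those counted, lies inside that span.

As to a further step of the class, the class's rule gives its reaction energy at ωB97M-V/def2-TZVP as the one at B3LYP-D3(BJ)/def2-SVP less 5.2 kcal/mol, allowing 1.2 kcal/mol, as far as that span reaches from the median; the margin is on the shift between the two levels alone, not on how accurate either level is.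

On this step -23.5 kcal/mol less 5.2 kcal/mol gives -28.7 kcal/mol, which is the value computed at ωB97M-V/def2-TZVP to the tenth.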